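`Fc1ccc([C:4]#[N+:1][O-:2])cc1.OC[C:3]#[CH:7]>>OC[c:3]1[o:2][n:1][c:4](-c2ccc(F)cc2)[cH:7]1`

`Fc1ccc([C:4]#[N+:1][O-:2])cc1.FC(F)(F)[C:3]#[CH:7]>>Fc1ccc(-[c:4]2[n:1][o:2][c:3](C(F)(F)F)[cH:7]2)cc1`

The two reactions shown share their class: either one, taken from left to right as drawn, is a 1,3-dipolar cycloaddition of a nitrile oxide to an alkyne.

The single change between the two structures is the group on C3: the hydroxymethyl member carries a hydroxymethyl group there, and the trifluoromethyl member carries a trifluoromethyl group. The left-hand side of each reaction holds two molecules. One is the nitrile oxide, in which C4 bears a fluorophenyl ring and a triple bond to N1, while N1 bears O2; N1 has a formal positive charge and O2 a formal negative charge. The other is the alkyne, with a triple bond between C3 and C7. The right-hand side holds one uncharged molecule, built around a five-membered ring of C3, O2, N1, C4 and C7. Two bonds form in each member, C4-C7 and O2-C3, and these two close the ring. C4-N1 and C7-C3, triple on the left-hand side, are double bonds in the ring. No pair of bonded atoms on the left-hand side is separated on the right-hand side. On the left-hand side, the changed group stands directly on the alkyne carbon C3. On the right-hand side, it stands directly on the ring carbon C3, which is bonded to O2 and C7. C3 is thus itself an atom whose bonds change, and the carbon of the group is bonded to it. The oxygen of the hydroxymethyl group and the fluorine atoms of the trifluoromethyl group lie two bonds from C3.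

The level B3LYP-D3(BJ)/def2-SVP and the gas phase are common to the four reaction energies; reactants and products keep the structures optimised at B3LYP-D3(BJ)/def2-SVP, where their harmonic frequencies are computed as well; either member's reaction energy is a difference between the separate, relaxed molecules of the two sides: right-hand side less left-hand side; reaction energies are ranked with their signs, the more negative being the lower, and not ranked at 1.0 kcal/mol or less apart; each free energy is that of ideal gases at 1 atm and 298.15 K; both reactions join two molecules into one; the entropy lost with the free motion of two molecules enters only the free energy, with a plus sign. The hydroxymethyl member's reaction energy in electronic energy amounts to -83.4 kcal/mol, the trifluoromethyl member's to -83.4 kcal/mol: to the tenth the two values agree, too close to call. In free energy, -65.6 kcal/mol is computed as the reaction energy of the hydroxymethyl member, -66.7 kcal/mol as that of the trifluoromethyl member: the trifluoromethyl member is lower in reaction energy by 1.1 kcal/mol. The difference, the trifluoromethyl member's reaction energy less the hydroxymethyl member's, is itself a reaction energy: that of a formal exchange, the trifluoromethyl member's reaction run forwards and the hydroxymethyl member's run backwards. The step from electronic energy to free energy changes the reaction energy of the hydroxymethyl member by +17.8 kcal/mol and that of the trifluoromethyl member by +16.7 kcal/mol; the difference reads 0.0 kcal/mol in electronic energy and -1.1 kcal/mol in free energy and so changes by 1.1 kcal/mol. From 172 reactions of this class 245 pairs were formed and counted: the median shift of a reaction energy is 17.8 kcal/mol in size, the median change of a difference 0.7 kcal/mol; eight in ten differences change by 1.3 kcal/mol or less; 156 pairs can be ranked in electronic energy, and in free energy the ranking is unchanged in 143, reversed in none and lost, as too close, in 13; this pair is one of the pairs counted for the class. Looking ahead to the next pair of this class, estimate the difference in free energy by the one in electronic energy; eight times out of ten the two lie within 1.3 kcal/mol; the lower member stays the lower in 143 of 156 pairs that can be ranked; for a single reaction energy the median shift is 17.8 kcal/mol: at least twice a difference's 0.7 kcal/mol; the accuracy of the harmonic treatment is not what these counts test. In this pair the difference changes by 1.1 kcal/mol, within the rule's 1.3 kcal/mol; in electronic energy no lower member can be named, while in free energy the trifluoromethyl member lies lower.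

How often such an estimate holds was counted on some computed cases of the class; for further cases it may hold less often.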